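Which groups sit on the reacting atoms? The two carbons of a double bond carry a methyl group and an amino group, and the second molecule is a formamide with a hydroxy group on its nitrogen: `C/[CH:9]=[CH:1]\N.O=[CH:6][NH:3]O>>C[CH:9]([CH:1](N)[CH:6]=O)[NH:3]O`.

A class here gathers steps in which the same bonds change; in this step a carbon-carbon bond forms, a carbon-nitrogen bond forms, a carbon-nitrogen bond breaks and a carbon-carbon double bond becomes a single bond; its fellow members are steps that start from two molecules, from a public data set, recomputed here. Of a structure only the changing bonds, and which of them have an atom in common, decide on membership; 10 non-hydrogen atoms is the largest member's size.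

Where do these groups stand by label? In the enamine, C9 bears the methyl group and a hydrogen, and C1 bears the amino group and a hydrogen. In the formamide, C6 is the formyl carbon, with its doubly bonded oxygen and a hydrogen, and N3 bears the hydroxy group and a hydrogen.

Which bonds change? N3-C6, the amide bond, breaks. C1-C6 forms and C9-N3 forms in the same step, and C1-C9 drops to a single bond.

What shape do the reacting atoms take at the saddle point? C1, C6, N3 and C9 form a ring of four atoms there.

What is new in the product? It is an open chain: C1 now bears the formyl group beside its amino group, and C9 bears the hydroxyamino group beside its methyl group.

On geometries from B3LYP-D3(BJ)/def2-SVP throughout: electronic energies in the gas phase, with barriers from the separated molecules.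

This step's barrier reads 47.4 kcal/mol at M06-2X/def2-TZVP and 46.0 kcal/mol at ωB97M-V/def2-TZVP, a move by -1.4 kcal/mol. The 217 steps of its class computed alike show -0.9 kcal/mol in the median for that change, eight of ten between -2.0 kcal/mol and +0.2 kcal/mol: this step lies inside that span. Here the allowance outweighs the class's median move, -0.9 kcal/mol; the barrier at ωB97M-V/def2-TZVP of a next step computed alike is estimated by its barrier at M06-2X/def2-TZVP with the class's median added, give or take 1.1 kcal/mol: it held in eight of ten or more of these steps. Taken as it is, this step's barrier at M06-2X/def2-TZVP misses the one at ωB97M-V/def2-TZVP by 1.4 kcal/mol; adding the median gives 46.5 kcal/mol and leaves 0.5 kcal/mol: within the allowance. This step is itself among the 217 steps counted.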